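Question: how does the reaction `O=[C:9](O)[CH3:4].C=[C:3]=[NH+:1][O-:5]>>C=[C:3]([NH:1][O:5][C:9](=O)O)[CH3:4]` run along its path, where does its transition state lie, and how high is the barrier?

Answer. Two bonds have to be made, C4-C3 and C9-O5, and one has to be broken, C4-C9. The partners are acetic acid, `O=[C:9](O)[CH3:4]`, and the cumulated species `C=[C:3]=[NH+:1][O-:5]`, in which the nitrogen N1 carries a formal positive charge and the oxygen O5 a formal negative charge. In the acid, the methyl carbon C4 is bonded to the carboxyl carbon C9. In the product, `C=[C:3]([NH:1][O:5][C:9](=O)O)[CH3:4]`, the methyl group stands on C3, while C9 is bonded to O5. The methyl group therefore leaves one carbon and arrives at another, and the carboxyl carbon exchanges its methyl neighbour for an oxygen neighbour. As drawn, N1-C3 drops to a single bond. The reacting atoms C3, N1, O5, C9 and C4 form a ring of five atoms at the transition state.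

Three things are open. Where on the path does the transition state lie? How high is it? Does the new bond to oxygen or the new bond to carbon change sooner?

Two conventions come in at this point. For the energies, unless something else is named, an energy here is an electronic energy at B3LYP-D3(BJ)/def2-SVP in the gas phase, and a barrier is counted from the complex of the two partners. For the bonds, bond orders are Wiberg bond orders in the IAO basis.

The place to look at on the way from the reactant end is the top of the profile, where the methyl carbon C4 stands between its old neighbour C9 and its new neighbour C3, and where O5 has come up to C9. In the calculation, at 55% of the stretch of the path in which the bonds change the electronic energy at B3LYP-D3(BJ)/def2-SVP in the gas phase is 61.8 kcal/mol above the complex of the two partners, with C4-C3 at 2.18 Å (bond order 0.31), C9-O5 at 1.60 Å (0.62), C4-C9 at 1.87 Å (0.57). The three bond orders there tell how much of each change is done at the summit.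

The height of this summit is the barrier of the step. The path's own level gives a 61.8 kcal/mol barrier in electronic energy above the complex of the two partners at B3LYP-D3(BJ)/def2-SVP in the gas phase. A single-point energy on the same geometries yields a 59.6 kcal/mol barrier in electronic energy above the complex of the two partners at ωB97M-V/def2-TZVP//B3LYP-D3(BJ)/def2-SVP in the gas phase.

Next comes the question of sequence for the two new bonds. The computed bond orders settle it: along the path C4-C3 lags behind C9-O5.

What remains is the product end of the stretch. There the things to look at are the distance between C4 and C9, the two new contacts of the ring, and the energy that is left above the starting complex. The computed path shows that at 99% of the stretch of the path in which the bonds change the electronic energy at B3LYP-D3(BJ)/def2-SVP in the gas phase is 1.6 kcal/mol above the complex of the two partners, with C4-C3 at 1.75 Å (bond order 0.93), C9-O5 at 1.38 Å (1.00), C4-C9 at 2.32 Å (0.04).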